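Exam question: which bonds change in this step, and how is its reaction energy to be read?

In the pyrone `O=c1o[cH:3][cH:5][c:1](-c2ccccc2)[cH:2]1`, the phenyl group stands on C1, the ring oxygen on C3 and the carbonyl carbon on C2, with hydrogen on C2, C3 and C5. In the alkyne `FC(F)(F)[C:7]#[CH:6]`, the trifluoromethyl group stands on C7 and hydrogen on C6. The product side holds one molecule, `O=C1O[C@H:3]2[CH:5]=[C:1](c3ccccc3)[C@@H:2]1[CH:6]=[C:7]2C(F)(F)F`.

As drawn, from left to right, this step is a Diels-Alder reaction of a 2-pyrone with an alkyne.

The pyrone is a six-membered lactone ring, and the alkyne is a terminal alkyne bearing three fluorine atoms on its substituent. The product is a bicyclic lactone in which three bridges of two atoms each join the two bridgehead carbons. C2 and C3 stand at the two ends of the four-carbon stretch C2, C1, C5, C3, and C6 and C7 are the two carbons of the alkyne. Two bonds form: C2-C6 joins the hydrogen-bearing end of the alkyne to the ring carbon beside the carbonyl carbon, and C3-C7 joins the end bearing the trifluoromethyl group to the ring carbon beside the ring oxygen. No pair of atoms loses its bond outright. Written with localised bonds, the pyrone has double bonds at C2-C1 and C5-C3; each of these drops to a single bond, and C1-C5 rises to a double bond. C6-C7, a triple bond in the alkyne, is a double bond in the product. Trigonal in the pyrone, C2 and C3 are the tetrahedral bridgeheads of the product, each drawn with a defined configuration.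

The geometries, the harmonic frequencies and the energies all come from one level, B3LYP-D3(BJ)/def2-SVP in the gas phase; the two reaction energies told here are taken between the separate, relaxed molecules of the two sides, as the product side's energy less the reactant side's; the class is one in which two molecules become one; free energies are for ideal gases at 298.15 K, each species at 1 atm. This step's reaction energy is -45.3 kcal/mol in electronic energy and -28.0 kcal/mol in free energy: a correction of +17.3 kcal/mol. Two molecules end as one, so free motion has turned into vibration: the entropy term alone comes to +14.0 kcal/mol; the rest of the correction, +3.3 kcal/mol, is zero-point energy and thermal enthalpy. For the 22,021 computed steps of whatever class in which two molecules become one, the largest with 28 non-hydrogen atoms, around a median of +18.1 kcal/mol, four in five of the corrections lie from +16.1 kcal/mol to +19.7 kcal/mol; for a step whose class is not counted, that gives: electronic reaction energy plus 18.1 kcal/mol, margin 2.0 kcal/mol. That margin comes from the classes counted, most of them cycloadditions, and does not hold for every class: many steps that join two molecules add only about 15 kcal/mol. Set apart as this class, 389 counted steps show a median correction of +18.1 kcal/mol, with +16.6 kcal/mol to +18.9 kcal/mol for four in five; this step's own correction lies inside that range. The finer rule puts the reaction energy in free energy of a further step of the class at its electronic reaction energy plus 18.1 kcal/mol, margin 1.5 kcal/mol, as far as that range reaches from the median; neither margin says how accurate a reaction energy is at this level: each measures the spread of the correction. On this step the coarser rule gives -27.2 kcal/mol against -28.0 kcal/mol computed: 0.8 kcal/mol apart, inside the coarser rule's margin of 2.0 kcal/mol. With the class known, -45.3 kcal/mol plus 18.1 kcal/mol comes to -27.2 kcal/mol, which leaves 0.8 kcal/mol to the computed -28.0 kcal/mol, inside the class's margin of 1.5 kcal/mol; on this step neither rule is the closer.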